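Bonds to make, by label, in `CC[N+:4](=[CH2:7])[O-:8].C1CC[C:5](=[S:6])C1>>CC[N:4]1[CH2:7][S:6][C:5]2(CCCC2)[O:8]1`: C7-S6 and O8-C5. The step drawn here, read from left to right, is a 1,3-dipolar cycloaddition of a nitrone to a thiocarbonyl group. The left side has two molecules. The nitrone `CC[N+:4](=[CH2:7])[O-:8]` is a chain of three heavy atoms, C7 to N4 to O8, with a formal plus charge on N4 and a formal minus charge on O8. C7 is a methylene end, and an ethyl group sits on N4. The partner `C1CC[C:5](=[S:6])C1` is cyclopentanethione: C5 is a member of a five-membered carbocycle and bears S6 through a double bond. The right side has one molecule, `CC[N:4]1[CH2:7][S:6][C:5]2(CCCC2)[O:8]1`, and it carries no formal charges. Both new bonds run between the two starting molecules: C7-S6 joins the methylene end to sulfur, and O8-C5 joins oxygen to the thiocarbonyl carbon. No drawn bond breaks outright. C7-N4 drops to a single bond, and S6-C5 drops to a single bond. The new ring has five members: N4, C7, S6, C5 and O8. N4 ends neutral with three single bonds, and O8 ends neutral with two. C5 ends with four single bonds and is the spiro centre shared by the new ring and the carbocycle. The class is one in which two molecules become one; energies, geometries and harmonic frequencies alike come from B3LYP-D3(BJ)/def2-SVP, gas phase; the two reaction energies told here are taken between the separate, relaxed molecules of the two sides, as the product side's energy less the reactant side's. This step's reaction energy is -26.1 kcal/mol in electronic energy and -23.0 kcal/mol with zero-point energy: a correction of +3.1 kcal/mol. Zero-point energy is what vibrations hold even at absolute zero; two molecules end as one, so free motion has turned into further vibrations, and the product side holds more zero-point energy. Over 22,029 computed steps of every class in which two molecules become one (up to 28 non-hydrogen atoms), the median of the corrections is +4.5 kcal/mol and four in five fall between +3.4 kcal/mol and +5.6 kcal/mol; for a similar step of a class not counted here: add 4.5 kcal/mol to its electronic reaction energy; margin 1.1 kcal/mol. That margin comes from the classes counted, most of them cycloadditions, and holds less often outside them. Set apart as this class, 40 counted steps show a median correction of +3.5 kcal/mol, with +2.9 kcal/mol to +4.0 kcal/mol for four in five; this step's own correction lies inside that range. Knowing the class sharpens the estimate: add 3.5 kcal/mol to the electronic reaction energy of a further step to reach the one with zero-point energy, margin 0.6 kcal/mol, that range's farthest reach from its median; the two margins come from how far the corrections scatter; the error of the level itself is in neither. Here the rule by the count of molecules yields -21.6 kcal/mol and the calculation -23.0 kcal/mol: a gap of 1.4 kcal/mol, outside that rule's margin of 1.1 kcal/mol. By the class's rule the estimate is -26.1 kcal/mol plus 3.5 kcal/mol, or -22.6 kcal/mol: a gap of 0.4 kcal/mol to the computed -23.0 kcal/mol, inside that rule's margin of 0.6 kcal/mol; here the class's rule comes nearer.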